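We put the structure on the board: `Clc1ccc([CH2:2][C@H:3]2[CH2:4][CH2:1][CH2:5][CH2:6][C@:9]2([OH:7])[CH2:8]n2cncn2)cc1`. We start at the chlorine, at the far end of the drawing, and walk across the benzene ring to the carbon opposite it. That carbon carries C2, a methylene bridge, and C2 takes us to C3, our first atom of a cyclohexane ring. We go round that ring: C3 to C4, C4 to C1, C1 to C5, C5 to C6, C6 to C9, and C9 back to C3. What happens here is a cyclohexane ring leaving its chair. Now we look at what sits on the ring. C9 holds the hydroxyl oxygen O7 and also C8, a second methylene, which leads to a triazole ring through one of its nitrogens. C3 holds the benzyl arm and one hydrogen. C4, C1, C5 and C6 carry only hydrogens, and all the substituents sit on the bonded pair C3 and C9. The drawing fixes the configuration at both of those carbons, and the ring still has its freedom to fold. Both energies and geometries are those of a neural network potential named OrbMol v2. The drawing leaves us with some questions on the board. In the chair we start from, which groups on C9 and C3 point along the rim of the ring, and which point straight up or down? What shape does the ring fold into at the end of this step? Does the total pucker change along the way? What does the step cost, and where does its end sit relative to its start? The chair is the one in which O7 on C9 is equatorial, C8 on C9 is axial and C2 on C3 is axial. The two minima are a chair and a twist-boat. The potential aims to copy ωB97M-V in def2-TZVPD. The total pucker of the ring is 0.55 Å in the chair, 0.55 Å at the top of the barrier and 0.71 Å in the twist-boat. The zero is the first minimum, in gas-phase electronic energy. Leaving the chair, the ring crosses a barrier of 10.2 kcal/mol. One initial conformer stands behind the barrier. The second minimum sits 6.9 kcal/mol above the first. The twist-boat sits behind 3.3 kcal/mol for the reverse step. A chair with an axial group need not be the lower of the ring's two chairs. The opposite chair lies beyond this step and was not calculated.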